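What the forecaster could not see was any number of the calculation; what it could see was the drawing and the bonds that change. That drawing is `C[N:2](C)Cc1cccc(F)c1.[CH3:1][Br:6]>>C[N+:2](C)(Cc1cccc(F)c1)[CH3:1].[Br-:6]`. As drawn, from left to right, this step is a Menshutkin reaction (an amine with an alkyl halide). Partner A is `C[N:2](C)Cc1cccc(F)c1`, which bears N2, and partner B is `[CH3:1][Br:6]`, which bears C1 and Br6. Read plainly, N2 carries two methyl groups and a benzyl group, and the ring of that benzyl group bears a fluorine meta to the arm. C1 carries three hydrogens and the bromine. N2-C1 forms and C1-Br6 breaks. On the right-hand side N2 has four carbons and a formal positive charge, and the bromine stands alone as bromide.

How willing is N2 to attack? The forecaster reasoned that the benzyl group and the fluorine would leave N2 somewhat less basic than a plain alkyl amine. It expected this to raise the barrier slightly. And what of the other end of the molecule pair? The forecaster argued that bromide should be a good leaving group. It expected the polar medium to lower the barrier as charges separated. The forecaster guessed one figure for the barrier from these considerations. How far should the two bonds have moved at the top? It expected C1-Br6 to be clearly stretched past its normal length, and it expected N2-C1 to be still extended beyond its final length. The forecaster concluded that the geometry would be intermediate between reactant and product, and that the transition state would be central.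

Those are expectations, and each needs a test. What exactly is to be compared with them? Energies are given in electronic energy at ωB97M-V/def2-TZVP//B3LYP-D3(BJ)/ma-def2-SVP (with p functions on hydrogen) in a conductor-like polarizable continuum model of acetonitrile, unless something else is named, and a barrier is counted from the separated molecules; the geometries were optimised in that medium too.

Is there one saddle point between the two sides, or something more involved? The path runs in one stage, and the transition state has a single imaginary frequency of 449i cm-1. Which orbital pair deserves attention? The gap from the HOMO of partner B to the LUMO of partner A at B3LYP-D3(BJ)/ma-def2-SVP (with p functions on hydrogen), 7.0 eV, is larger than the gap from the HOMO of partner A to the LUMO of partner B at B3LYP-D3(BJ)/ma-def2-SVP (with p functions on hydrogen), 5.4 eV. What separates the two ends of the step? The calculation places between them a -24.2 kcal/mol reaction energy in electronic energy between the separate, relaxed molecules of the two sides at ωB97M-V/def2-TZVP//B3LYP-D3(BJ)/ma-def2-SVP (with p functions on hydrogen) in a conductor-like polarizable continuum model of acetonitrile.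

Now the climb, and what it is made of. The 0.2 kcal/mol of electronic energy to distort partner A, the 14.2 kcal/mol of electronic energy to distort partner B and the electronic interaction energy of -10.2 kcal/mol between them add up to the barrier of 4.2 kcal/mol in electronic energy above the separated molecules at B3LYP-D3(BJ)/ma-def2-SVP (with p functions on hydrogen) in a conductor-like polarizable continuum model of acetonitrile. The calculation then brings a 10.3 kcal/mol barrier in electronic energy above the separated molecules at ωB97M-V/def2-TZVP//B3LYP-D3(BJ)/ma-def2-SVP (with p functions on hydrogen) in a conductor-like polarizable continuum model of acetonitrile. The blind forecast of 22.0 kcal/mol for the barrier in electronic energy above the separated molecules at ωB97M-V/def2-TZVP//B3LYP-D3(BJ)/ma-def2-SVP (with p functions on hydrogen) in a conductor-like polarizable continuum model of acetonitrile came out 11.7 kcal/mol too high.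

Next, the geometry at the top, one bond at a time. The bond to bromine is the one to open with, and the optimised structures have C1-Br6 measuring 1.98 Å at the reactant end of the path and C1-Br6 measuring 2.33 Å at the transition state. The forecast of 2.45 Å for C1-Br6 came out 0.12 Å too long, which counts as a hit. Then the new bond, with N2-C1 measuring 1.50 Å at the product end of the path and N2-C1 measuring 2.23 Å at the transition state. The forecast of 2.10 Å for N2-C1 came out 0.13 Å too short, which counts as a hit.

Lengths alone leave open how far each bond has travelled, and that needs other measures: by bond order is meant the Wiberg bond order in the IAO basis, by charge the IAO charge, at B3LYP-D3(BJ)/ma-def2-SVP (with p functions on hydrogen). Where has the electron density gone? On the bromine the calculation has -0.14 e on Br6 at the reactant end of the path and -0.52 e on Br6 at the transition state. Across the pair, partner A has given up 0.25 e of charge at the transition state, and partner B has taken up 0.25 e of charge at the transition state. What do the bonds themselves say? The transition state carries a bond order of 0.29 for N2-C1 at the transition state and a bond order of 0.61 for C1-Br6. N2-C1 has covered 30% of the way to its product bond order, and C1-Br6 has covered 38% of the way to its product bond order. On average the two forming and breaking bonds stand at 34% of their change in bond order, with a synchronicity of 0.88 at the transition state. The blind forecast that the transition state would be central does not hold: this is an early transition state.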